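Here is the compound I mentioned, with the atoms that matter numbered: `C[c:12]1o[n:7][c:1](-[c:11]2[c:2]([Cl:6])ccc[c:4]2[Cl:10])[c:5]1[NH:3][C:9](=O)OCc1cc(Cl)ccc1Cl`. The neural network potential OrbMol v2 yielded both energies and geometries. Start at the far end, at the benzene ring that carries a pair of chlorines. A methylene links that ring to an oxygen, and the oxygen leads to the carbonyl carbon C9. Together with N3, which carries H3, this makes a carbamate. N3 sits on C5 of an isoxazole ring. Moving around that ring, C12 holds a methyl, the ring oxygen comes next and is bonded to N7, and N7 leads to C1. From C1 a single bond, C11-C1, runs out to the second benzene ring, which has Cl6 on C2 and Cl10 on C4. That single bond is the moving part. The motion is a rotation about the bond that joins two aromatic rings, through the plane. Next to the axis, C5 bears a nitrogen substituent, N7 is bare, C4 bears a chlorine and C2 bears a chlorine.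

The drawing leaves several things open. Which atoms have to pass each other on the way through? How tight does each edge get? How far do the ring planes swing between the three points? Does the bond on the axis stretch, and does the angle beside it give way? Does the carbamate arm sit still? What does the passage cost, and where does it end up? What about a turn the other way?

Take the path first. Going through the plane brings C4 past N7 and C2 past C5. The angle between the two ring planes reads 5° at the saddle, against about 65° in the form it leaves and about 75° in the form it reaches. The torsion angle C4-C11-C1-C5 is -179° in the transition structure. Now look at the two edges in turn. On the edge where C4 faces N7, the closest contact at the saddle point is Cl10···N7 at 2.73 Å. Where C2 passes C5, the nearest approach is Cl6···H3 at 2.71 Å. Then look at the axis itself. At the transition state C11-C1 measures 1.51 Å; it is 1.48 Å in the form it leaves and 1.48 Å in the form it reaches. The angle C4-C11-C1 stays at 122° throughout. The carbamate arm takes part as well. A turn about C5-N3 comes with the motion.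

The potential was fitted to ωB97M-V in def2-TZVPD. With the shape in hand, we can turn to the energies. Numbers mean gas-phase electronic energy, measured from the first minimum, save where noted. The passage costs a barrier of 20.7 kcal/mol in electronic energy. A single initial conformer lies behind the barrier. The second minimum sits 1.7 kcal/mol above the first in electronic energy. My working figures also list a barrier of 19.0 kcal/mol in electronic energy for the way back and 21.4 kcal/mol as the free energy of activation at 298 K (low modes after Grimme). The free energy of the step at 298 K comes to 1.3 kcal/mol.

One last look at the drawing: the benzene ring carries a chlorine on each side of the axis. One ring is symmetric about the axis in the drawing, so a turn in the opposite sense brings equivalent atoms together; it was not computed.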